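The forecaster had only the drawn structures and the bonds that must change. The reactant `C1[C@@H]2N[C@@H]2[CH2:8][O:4]1` is a bicyclic ether whose oxygen-containing ring shares an edge with an aziridine. C8 is a ring methylene that carries H8a and H8b and is bonded to the ring oxygen O4. In the products `C1[C@@H]2N[C@@H]2[C-:8]=[O+:4]1` and `[H][H]` both hydrogens have left that one carbon. C8-H8a breaks, C8-H8b breaks, and H8a-H8b forms as the bond of a hydrogen molecule. O4-C8 rises to a double bond as drawn, with a formal negative charge on C8 and a formal positive charge on O4. The three reacting atoms C8, H8a and H8b make up a three-membered ring at the saddle point.

From these structures the forecaster reasoned as follows. No catalyst, no second molecule and no help from the ring nitrogen was expected, so the molecule would have to pay for the elimination alone. The two strong bonds from the carbon to its hydrogens should be given up to a great extent before the new bond between the hydrogens repays anything, and donation from the oxygen lone pair to the divalent carbon should recover only part of the cost. The forecaster therefore expected a very high barrier, somewhat reduced by a weakening of the ring methylene and by easier oxygen donation within the ring. Expecting the products to lie high above the reactant, the forecaster placed the transition state late on the path. The expected geometry was unsymmetrical: C8-H8a should be stretched clearly past its normal length, and the two hydrogens should already stand only slightly further apart than in the free hydrogen molecule.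

The calculation was done at B3LYP-D3(BJ)/def2-SVP in the gas phase. At this level the path runs in one stage. The geometry of the saddle point answers the question of the lengths: it shows H8a-H8b at 0.95 Å and C8-H8a at 1.88 Å and C8-H8b at 1.28 Å at the transition state. For reference, the starting geometry has C8-H8a at 1.11 Å at the reactant end of the path and C8-H8b at 1.10 Å, and the released molecule has H8a-H8b at 0.76 Å at the product end of the path. The bond orders give a second view of the same point, since the Wiberg bond order (IAO basis) of C8-H8a at the transition state, 0.43, is smaller than that of C8-H8b, 0.54. The oxygen takes part as well, with O4-C8 with a Wiberg bond order (IAO basis) of 1.26 at the transition state. How much of the change has been accomplished is given by a mean progress of 47% over the three forming and breaking bonds (by Wiberg bond order), along with a synchronicity of 0.91 at the transition state. The energy question comes next: this level gives a barrier of 85.3 kcal/mol in electronic energy above the minimum at the reactant end of the path, and for the whole step a reaction energy of 75.9 kcal/mol in electronic energy.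

The verdicts can now be taken guess by guess. On the energy, the forecast of 82.0 kcal/mol for the barrier in electronic energy came out 3.3 kcal/mol too low. On the distance between the two hydrogens, the blind forecast of 1.02 Å for H8a-H8b at the transition state came out 0.07 Å too long, which counts as a hit. On the stretched bond from the carbon, the forecast of 1.55 Å for C8-H8a came out 0.33 Å too short. On the place of the saddle point along the path, the blind forecast that the transition state would be late does not hold: this is a central transition state.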